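As drawn in `CC[N+:3](C)([O-:6])[CH2:5]C>>CC[N:3](C)[O:6][CH2:5]C`, N3 carries four groups: O6, a methyl group, an ethyl group with no labelled atom, and a second ethyl group attached through its methylene carbon C5. A carbon-oxygen bond forms and a carbon-nitrogen bond breaks: this step and the other members of its class, steps that start from one molecule, taken from a public data set and computed anew, share this pattern of bonds. For the class it counts which bonds change and which of them share an atom, nothing else in the molecule; no member has more than 10 non-hydrogen atoms. The reactant, `CC[N+:3](C)([O-:6])[CH2:5]C`, is a tertiary amine oxide, neutral overall, with a formal positive charge on N3 and a formal negative charge on O6. O6 has N3 as its sole bonding partner. Besides N3, C5 bears two hydrogens and a methyl group. N3 is the only atom between C5 and O6 in the reactant. C5-O6 forms and C5-N3 breaks in the same step, within one molecule, and the product is `C[CH2:5][O:6][N:3](C)CC`. The step is an isomerisation: the reactant and the product share one formula, with seven non-hydrogen atoms in each. In the product, C5 bears oxygen in place of nitrogen; O6, now bonded to both C5 and N3, and N3, now with three groups, carry no formal charge. Measured from the minimum at the reactant end of the path, the two barriers share one level, B3LYP-D3(BJ)/def2-SVP in the gas phase, which also gave geometries and harmonic frequencies; in this class one molecule passes through the saddle point. At absolute zero the vibrations still hold energy, the zero-point energy; its change up to the saddle point corrects the electronic barrier. For this step the calculation gives 57.0 kcal/mol in electronic energy and 54.7 kcal/mol with zero-point energy: its correction is -2.3 kcal/mol. Among 137 steps of this class the correction runs from -2.7 kcal/mol to -0.9 kcal/mol in four cases of five, with -2.1 kcal/mol as its median; the step told here lies inside that range. For a further step of the class: its electronic barrier less 2.1 kcal/mol, margin 1.2 kcal/mol: enough in at least four of five counted steps. 57.0 kcal/mol less 2.1 kcal/mol leaves 54.9 kcal/mol; computed: 54.7 kcal/mol; the gap, 0.2 kcal/mol, lies inside the margin.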